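Start with me at the reactant end of the path, with every bond as drawn on the left of this reaction: `C[N:2]=[N+:1]=[N-:5].N#CC[C:3]1=[CH:4]CCCC1>>C[N:2]1[N:1]=[N:5][C@H:4]2CCCC[C@@:3]12CC#N`. The step drawn here, read from left to right, is a 1,3-dipolar cycloaddition of an azide to an alkene. Take the two molecules one at a time, and keep the labels in your head, because you will need them all the way along. In `C[N:2]=[N+:1]=[N-:5]` you have a chain of three nitrogens. N2 carries the methyl group, N1 stands in the middle with the formal positive charge, and N5 stands at the end with the formal negative charge. In `N#CC[C:3]1=[CH:4]CCCC1` you have a six-membered ring with one double bond, C3-C4. C3 carries a methylene group that ends in the cyano group, and C4 carries one hydrogen.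

Now look at the right side of the arrow, `C[N:2]1[N:1]=[N:5][C@H:4]2CCCC[C@@:3]12CC#N`. N2 is bonded to C3, and N5 is bonded to C4, so two bonds form: N2-C3 and N5-C4. Walk round the new ring and you count N2, N1, N5, C4 and C3, five atoms in all, and that ring shares C3-C4 with the six-membered ring. In the drawing, C3-C4 drops to a single bond, and N2-N1 drops to a single bond as well. N2 now holds three neighbours: its methyl carbon, N1 and C3.

You need two conventions for all that comes next. Unless the sentence names something else, read every energy as electronic energy at B3LYP-D3(BJ)/def2-SVP in the gas phase and every barrier as measured from the complex of the two partners. Also, the bond orders are of Wiberg's kind, in the IAO basis.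

Where does the transition state lie? The transition state lies at 45% of the stretch of the path in which the bonds change. Turn your attention to the two new bonds, N2-C3 and N5-C4. Once 45% of the stretch of the path in which the bonds change lies behind, the electronic energy at B3LYP-D3(BJ)/def2-SVP in the gas phase has come to 21.3 kcal/mol above the complex of the two partners; N2-C3 measures 2.14 Å (bond order 0.33), N5-C4 measures 2.09 Å (0.40).

How high is the barrier? The calculation finds a barrier that comes to 21.3 kcal/mol above the complex of the two partners, in electronic energy at B3LYP-D3(BJ)/def2-SVP in the gas phase. Beside it stands a barrier that comes to 25.6 kcal/mol above the complex of the two partners, in electronic energy at ωB97M-V/def2-TZVP//B3LYP-D3(BJ)/def2-SVP in the gas phase.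

And how would you classify that transition state? Early or late is judged here by the bond orders: on average the two forming bonds have come 38% of their way at the transition state (early under 40%, late over 60%), which makes it early; the place on the way, in per cent of the stretch, is a second measure. Along the path the bonds change in one stage.

Now move on along the path, and keep your eye on N2-C3 and N5-C4. Once 97% of the stretch of the path in which the bonds change lies behind, the electronic energy at B3LYP-D3(BJ)/def2-SVP in the gas phase has come to 7.7 kcal/mol below the complex of the two partners; N2-C3 measures 1.62 Å (bond order 0.86), N5-C4 measures 1.56 Å (0.94). At 97% of that stretch the path is not yet at its end: the energy there lies 12.4 kcal/mol above the minimum at the product end of the path. For the whole step you have a -20.1 kcal/mol reaction energy between the minima at the two ends of the path, in electronic energy at B3LYP-D3(BJ)/def2-SVP in the gas phase.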